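The question is at what point of its path the saddle point of this step lies, how that place goes with the reaction energy, and where the step stands among the others of its class.

The reactant `C[C@@H:3]1[O:5][CH:2]=[C:1]1c1cccnc1` carries a methyl group and a hydrogen on C3, a pyridine ring on C1 and a hydrogen on C2, while O5 bears no substituent of its own. The pyridine ring is joined to C1 through the ring carbon meta to its nitrogen, and that nitrogen takes no part in the bonds that change. C3 is the stereocentre of the reactant, and the methyl group is the only alkyl group on the reacting atoms.

The ring of the reactant has four atoms, three carbons and one oxygen. Going round it from the oxygen, O5 is bonded to C2, C2 is doubly bonded to C1, C1 is bonded to C3, and C3 is bonded back to O5.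

The product as drawn is `C/[CH:3]=[C:1](\c1cccnc1)[CH:2]=[O:5]`. In it, C2 carries a hydrogen and a double bond to O5: this is the aldehyde group. C1 carries the pyridine ring, and C3 carries the methyl group, a hydrogen and a double bond to C1.

The step drawn here, read from left to right, is a four-electron ring opening of a 2H-oxete.

Four bonds change. O5-C3 breaks, and it is the one bond of the four that is lost. O5-C2 rises to a double bond, C1-C3 rises to a double bond, and C2-C1 drops to a single bond. The carbon-carbon double bond of the reactant thus moves from C2-C1 to C1-C3, and O5, bonded to two carbons in the reactant, ends up bonded to C2 alone. Each carbon keeps its substituents: the methyl group stays on C3, the pyridine ring on C1 and the hydrogen on C2. No atom leaves and none enters, so reactant and product are isomers. The three carbons stay linked as a chain, with C1 between C2 and C3. The bond to watch along the path is O5-C3, the one that breaks.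

How far a bond has come means the share that it has made of its change in Wiberg bond order between the path's two ends; energies are electronic, at B3LYP-D3(BJ)/def2-SVP, in the gas phase, counted from the minimum at the reactant end of the path. The step has a barrier of 23.3 kcal/mol and a reaction energy of -22.4 kcal/mol. At the saddle point O5-C3 measures 1.99 Å (bond order 0.51). 47%: so far the breaking bond has come at the saddle point; over 209 steps of the class, computed alike, the median is 48%, and the middle eight tenths run from 45% to 57%: this step lies inside that span. Of these steps the half with a reaction energy of -27.6 kcal/mol or under has its saddle points at a median of 48%, the other half at 50%: 2 points apart, the more downhill half the less far along, but step by step the tie is weak (a correlation of +0.23 between reaction energy and progress; under +0.50): in this class the two halves do not part clearly; this step is of the less downhill half. Beside two other classes computed alike, from the most downhill on, each with its median reaction energy and the median of how far the bonds have come at its saddle points: a 1,3-dipolar cycloaddition of a nitrile oxide to an alkyne, 118 steps: -76.2 kcal/mol, 18%; this step's class, 209 steps: -27.6 kcal/mol, 48%; a Diels-Alder reaction of an azine with an alkene, 210 steps: -7.0 kcal/mol, 42%. In this step's class the bonds have come within 9 points of the class's median in eight of ten or more of the steps: so much to allow for on a next step of the class. At the more reliable ωB97M-V/def2-TZVP the median reaction energy for the Diels-Alder reaction of an azine with an alkene would be about -13 kcal/mol in place of -7.0 kcal/mol.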